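What exactly changes in this ring as it gives up its two nitrogens, and what can I take from the calculation about its barrier?

The groups on and beside the reacting atoms can be read straight off the drawn reaction: `CC(C)O[C:9]1=[CH:6][CH2:7][N:8]=[N:1][C@H:2]1C>>CC(C)O/[C:9]([CH:6]=[CH2:7])=[CH:2]\C.[N:8]#[N:1]`. As drawn, from left to right, this step is a retro-Diels-Alder loss of dinitrogen from a 3,6-dihydropyridazine to a diene.

Let us walk round the reactant. It is a six-membered ring of four carbons and two nitrogens, joined in the order C9, C6, C7, N8, N1, C2 and back to C9. N8 and N1 share a double bond, and neither bears a hydrogen. C9 and C6 share the one carbon-carbon double bond of the ring. C9 bears an isopropoxy group through its oxygen and has no hydrogen, while C6 bears one hydrogen. C7 is a methylene carbon bonded to N8. C2 bears one hydrogen and a methyl group, and it is the one stereocentre of the reactant, with N1 on one side and C9 on the other. The isopropoxy group therefore sits directly beside C2, one of the two carbons bonded to nitrogen, and the methyl group sits on that carbon itself. C7, the other such carbon, carries no group beyond its hydrogens.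

Two bonds break: C7-N8 and C2-N1. C6-C9 drops to a single bond, while C7-C6 and C9-C2 each rise to a double bond. N1-N8 rises to the triple bond of dinitrogen, which leaves. The ring is gone and the stereocentre with it: what stays is an open-chain diene, with C7 as a terminal methylene and the isopropoxy group on the inner carbon C9.

On geometries from B3LYP-D3(BJ)/def2-SVP throughout: electronic energies in the gas phase, with barriers from the reactant at its lowest located minimum. Between B3LYP/def2-SVP and B3LYP-D3(BJ)/def2-SVP this step's barrier moves by 0.0 kcal/mol: from 10.3 kcal/mol to 10.3 kcal/mol. For that change the class's median is -0.2 kcal/mol over 326 steps computed alike; eight of ten lie between -0.8 kcal/mol and +0.4 kcal/mol; this step lies inside that span. Between B3LYP/def2-SVP and B3LYP-D3(BJ)/def2-SVP the class's median move is small, -0.2 kcal/mol: on a next step of this class computed alike it is the allowance that counts: 0.6 kcal/mol around the barrier at B3LYP/def2-SVP with the median added, as in eight of ten or more of these steps. On this step itself 10.3 kcal/mol with the median added gives 10.1 kcal/mol, 0.2 kcal/mol from the 10.3 kcal/mol at B3LYP-D3(BJ)/def2-SVP: within that allowance.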